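Two groups sit on the reacting atoms in `Fc1c(F)c(F)c([N:4]=[N+:7]=[N-:6])c(F)c1F.c1coc([C:8]#[CH:5])c1>>Fc1c(F)c(F)c(-[n:4]2[n:7][n:6][cH:5][c:8]2-c2ccco2)c(F)c1F`: a pentafluorophenyl ring on N4 and a furan ring on C8, while C5 bears a hydrogen. N4-C8 and N6-C5 are the two new bonds. In the product the two rings stand on neighbouring atoms of a new five-membered ring.

As drawn, from left to right, this step is a 1,3-dipolar cycloaddition of an azide to an alkyne.

From the structures the forecaster reasoned that the pentafluorophenyl ring should lower the azide's frontier orbitals. It thought the furan ring should raise the alkyne's filled orbital, and it reasoned that this matching should bring the barrier below that of a plain azide and alkyne. Against that, the forecaster reasoned that pairing N6 with C5 should cost energy, since it took C5 to prefer bonding to N4, a premise that is probably mistaken: this orbital matching favours joining C5 to N6, the azide's electrophilic end. It expected a further penalty from the two rings standing next to each other. For the reaction energy, the forecaster reasoned that giving up the carbon-carbon triple bond and the azide's cumulated pi system for the new aromatic ring should be strongly exothermic.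

Now the climb, and first the convention for these notes: unless something else is named, barriers are counted from the separated molecules and given in electronic energy, in the gas phase, at ωB97M-V/def2-TZVP//B3LYP-D3(BJ)/def2-SVP. The calculation finds a barrier of 16.1 kcal/mol at ωB97M-V/def2-TZVP//B3LYP-D3(BJ)/def2-SVP in the gas phase, in electronic energy, above the separated molecules. As for the height of the climb, the blind forecast of 24.0 kcal/mol for the barrier in electronic energy above the separated molecules at ωB97M-V/def2-TZVP//B3LYP-D3(BJ)/def2-SVP in the gas phase lies 7.9 kcal/mol over the calculated value.

Next, the kind of energy. Zero-point energy comes in first and gives a barrier of 16.7 kcal/mol at ωB97M-V/def2-TZVP//B3LYP-D3(BJ)/def2-SVP in the gas phase, in electronic energy with zero-point energy, above the separated molecules. Enthalpy follows with a barrier of 16.4 kcal/mol at ωB97M-V/def2-TZVP//B3LYP-D3(BJ)/def2-SVP in the gas phase, in enthalpy, above the separated molecules. Free energy brings a barrier of 29.5 kcal/mol at ωB97M-V/def2-TZVP//B3LYP-D3(BJ)/def2-SVP in the gas phase, in free energy (harmonic, 1 atm), above the separated molecules. Seen from the cheaper level, the barrier, counted from the separated molecules, rises by 13.4 kcal/mol when free energy (harmonic, 1 atm) takes the place of electronic energy at B3LYP-D3(BJ)/def2-SVP in the gas phase.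

The treatment after Grimme gives each vibration an entropy between that of a harmonic oscillator and that of a free rotor, closer to the rotor the softer the vibration, while zero-point energy and enthalpy stay harmonic. That treatment yields a barrier of 30.9 kcal/mol at ωB97M-V/def2-TZVP//B3LYP-D3(BJ)/def2-SVP in the gas phase, in free energy (low modes after Grimme, 1 atm), above the separated molecules. The other standard state gives a barrier of 27.6 kcal/mol at ωB97M-V/def2-TZVP//B3LYP-D3(BJ)/def2-SVP in the gas phase, in free energy (harmonic, 1 M), above the separated molecules. Combined with Grimme's low modes, it gives a barrier of 29.0 kcal/mol at ωB97M-V/def2-TZVP//B3LYP-D3(BJ)/def2-SVP in the gas phase, in free energy (low modes after Grimme, 1 M), above the separated molecules.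

Then the starting point of the count. The complex is the second zero, and from it the calculation has a barrier of 25.1 kcal/mol at ωB97M-V/def2-TZVP//B3LYP-D3(BJ)/def2-SVP in the gas phase, in electronic energy, above the complex of the two partners. The same zero carries a barrier of 25.6 kcal/mol at ωB97M-V/def2-TZVP//B3LYP-D3(BJ)/def2-SVP in the gas phase, in free energy (low modes after Grimme, 1 atm), above the complex of the two partners. Counted from the complex of the two partners the barrier in electronic energy at B3LYP-D3(BJ)/def2-SVP in the gas phase is 11.6 kcal/mol higher than counted from the separated molecules. The depth of the complex is no sharp number here: in a double-zeta basis close partners borrow each other's basis functions, and that lowers both the complex and the transition state by a few kcal/mol against the separated molecules.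

Last, where the step leads. The path shows a -59.2 kcal/mol reaction energy at B3LYP-D3(BJ)/def2-SVP in the gas phase, in electronic energy, between the minima at the two ends of the path. It also shows a -62.6 kcal/mol reaction energy at ωB97M-V/def2-TZVP//B3LYP-D3(BJ)/def2-SVP in the gas phase, in electronic energy, between the minima at the two ends of the path. The step has a -71.6 kcal/mol reaction energy at ωB97M-V/def2-TZVP//B3LYP-D3(BJ)/def2-SVP in the gas phase, in electronic energy, between the separate, relaxed molecules of the two sides. The blind forecast of -60.0 kcal/mol for the reaction energy in electronic energy between the separate, relaxed molecules of the two sides at ωB97M-V/def2-TZVP//B3LYP-D3(BJ)/def2-SVP in the gas phase lies 11.6 kcal/mol over the calculated value.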